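Notes to self on the formyl shift in `C/[N:2]=[C:5](\O)C[O:3][CH:4]=O>>C[N:2]([CH:4]=O)[C@@:5]1(O)C[O:3]1`. Start with what the drawings say. The reactant `C/[N:2]=[C:5](\O)C[O:3][CH:4]=O` has a methyl group on N2, and N2 is drawn doubly bonded to C5. C5 also bears a hydroxyl group and a methylene carbon, and that methylene carries O3. O3 in turn holds the formyl carbon C4, so the reactant is a formate ester on one side and an imidic acid on the other. In the product `C[N:2]([CH:4]=O)[C@@:5]1(O)C[O:3]1` the formyl group stands on N2, and O3 is tied back to C5, so a ring of three atoms (C5, the methylene carbon, O3) has closed.

Bond by bond: C4-N2 forms, C5-O3 forms, C4-O3 breaks. C5-N2 drops to a single bond, as the drawings show. The four reacting atoms N2, C5, O3 and C4 form a ring of four atoms at the transition state.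

How high is the barrier for such a swap, asked with only related reactions in hand? For that I need a class, and a statement of what makes it one.

The class is defined by the bonds that form, break and change their bond order (C4-N2 and C5-O3 form, C4-O3 breaks, and C5-N2 changes its bond order), by one reactant molecule and by the RGD1 data set, computed anew at B3LYP-D3(BJ)/def2-SVP; nothing else is shared by rule. The numbers of the class are counted over 47 of the reactions of this class from the RGD1 data set that we have computed anew, each with a path of our own that joins its two ends.

A convention for the energies comes next: unless something else is named, an energy here is an electronic energy at ωB97M-V/def2-TZVP on geometries from B3LYP-D3(BJ)/def2-SVP in the gas phase, and a barrier is counted from the minimum at the reactant end of the path. The starting number from the card is a median barrier of the class of 63.2 kcal/mol in electronic energy above the minimum at the reactant end of the path. Alongside it stands a median reaction energy of the class of 21.1 kcal/mol in electronic energy.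

What does the card then say for this particular reaction? Here the class card's estimate of 64.5 kcal/mol for the barrier in electronic energy above the minimum at the reactant end of the path at ωB97M-V/def2-TZVP//B3LYP-D3(BJ)/def2-SVP in the gas phase, made without this reaction, came out 11.3 kcal/mol too high. How good is the card when tested on its own members? That test gives a mean absolute error of 12.3 kcal/mol for the card's own estimate of the barrier in electronic energy (the median of the other members), each member left out in turn. As a count, for 2% of the members the left-out estimate lies within two kcal/mol of the calculated barrier.

Now the case's own energies. For this reaction the calculation finds a barrier of 53.2 kcal/mol in electronic energy above the minimum at the reactant end of the path at ωB97M-V/def2-TZVP//B3LYP-D3(BJ)/def2-SVP in the gas phase. Across the step it comes to a reaction energy of 14.9 kcal/mol in electronic energy between the minima at the two ends of the path at ωB97M-V/def2-TZVP//B3LYP-D3(BJ)/def2-SVP in the gas phase.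

Lengths next, and with them the question of how far the bonds have come. For that, note that the bond orders are of Wiberg's kind, in the IAO basis, at B3LYP-D3(BJ)/def2-SVP. Where on the path does the saddle point lie? In the calculation the saddle point is late. The optimised saddle point has C4-N2 at 1.50 Å and C5-O3 at 2.02 Å and C4-O3 at 2.23 Å at the transition state. Which of the two bonds to O3 is the tighter one there? C5-O3 at the transition state, 2.02 Å, is shorter than C4-O3, 2.23 Å. On progress, C4-N2 is further along than C5-O3 at the transition state, and C4-O3 is further along than C5-O3 at the transition state.

How do these distances sit within the class? For the breaking bond the card has a median C4-O3 length of 2.18 Å at the transition states of the class and a 90th-percentile C4-O3 length of 2.28 Å. For the ring-closing bond it has a 90th-percentile C5-O3 length of 2.02 Å.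

Finally the card's length estimates for this reaction, bond by bond, to be read against the saddle-point values noted above. For the formyl-to-nitrogen bond, the class card's estimate of 2.21 Å for C4-N2 at the transition state, made without this reaction, came out 0.71 Å too long. For the ring-closing bond, the class card's estimate of 1.71 Å for C5-O3 at the transition state, made without this reaction, came out 0.31 Å too short. For the breaking ester bond, the class card's estimate of 2.17 Å for C4-O3 at the transition state, made without this reaction, came out 0.06 Å too short.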